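In `C[N:4]=[N+:6]=[N-:8]` a methyl group sits on N4, at one end of a chain of three nitrogen atoms; N6 in the middle carries the formal positive charge, and N8 at the far end carries the formal negative charge and bears no group. In `C[C:1]#[C:7]c1cccc(F)c1` the triple bond joins C1, which bears a methyl group, to C7, which bears a fluorophenyl ring. The step as drawn is `C[N:4]=[N+:6]=[N-:8].C[C:1]#[C:7]c1cccc(F)c1>>C[n:4]1[n:6][n:8][c:7](-c2cccc(F)c2)[c:1]1C`. As drawn, from left to right, this step is a 1,3-dipolar cycloaddition of an azide to an alkyne. Two bonds form, N4-C1 and N8-C7, and the product `C[c:1]1[c:7](-c2cccc(F)c2)[n:8][n:6][n:4]1C` contains a five-membered ring, with the methyl groups still on N4 and C1 and the fluorophenyl ring still on C7.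

At the saddle point, the reacting atoms N4, N6, N8, C7 and C1 form a ring of five atoms. This saddle point and the minima on both sides were optimised at B3LYP-D3(BJ)/def2-SVP. How high does the saddle point lie, and how far does that number differ from level to level? In what comes next, energies are given in electronic energy at B3LYP-D3(BJ)/def2-SVP in the gas phase and a barrier is counted from the separated molecules, unless something else is named.

Three further levels enter as single points on the saddle point and the minima, and each is taken in turn. For the first of them, with B3LYP-D3(BJ)/def2-SVP as the reference, M06-2X/def2-TZVP//B3LYP-D3(BJ)/def2-SVP gives a barrier, counted from the separated molecules, that is 8.3 kcal/mol higher, in electronic energy in the gas phase. For the second, with B3LYP-D3(BJ)/def2-SVP as the reference, PBE0-D3(BJ)/def2-TZVP//B3LYP-D3(BJ)/def2-SVP gives a barrier, counted from the separated molecules, that is 3.3 kcal/mol higher, in electronic energy in the gas phase. For the third, with B3LYP-D3(BJ)/def2-SVP as the reference, ωB97X-D/def2-TZVP//B3LYP-D3(BJ)/def2-SVP gives a barrier, counted from the separated molecules, that is 8.0 kcal/mol higher, in electronic energy in the gas phase.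

What, then, are the barriers themselves? The starting figure is a barrier that comes to 16.3 kcal/mol above the separated molecules, in electronic energy at B3LYP-D3(BJ)/def2-SVP in the gas phase. In the same order, the first single point yields a barrier that comes to 24.6 kcal/mol above the separated molecules, in electronic energy at M06-2X/def2-TZVP//B3LYP-D3(BJ)/def2-SVP in the gas phase. The second brings a barrier that comes to 19.6 kcal/mol above the separated molecules, in electronic energy at PBE0-D3(BJ)/def2-TZVP//B3LYP-D3(BJ)/def2-SVP in the gas phase. The third brings a barrier that comes to 24.3 kcal/mol above the separated molecules, in electronic energy at ωB97X-D/def2-TZVP//B3LYP-D3(BJ)/def2-SVP in the gas phase.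

The two ends of the step remain to be placed against each other. What energy separates them? The starting figure here is a -73.6 kcal/mol reaction energy between the separate, relaxed molecules of the two sides, in electronic energy at B3LYP-D3(BJ)/def2-SVP in the gas phase. The first single point yields a -70.8 kcal/mol reaction energy between the separate, relaxed molecules of the two sides, in electronic energy at M06-2X/def2-TZVP//B3LYP-D3(BJ)/def2-SVP in the gas phase. The second brings a -76.3 kcal/mol reaction energy between the separate, relaxed molecules of the two sides, in electronic energy at PBE0-D3(BJ)/def2-TZVP//B3LYP-D3(BJ)/def2-SVP in the gas phase. The third brings a -72.9 kcal/mol reaction energy between the separate, relaxed molecules of the two sides, in electronic energy at ωB97X-D/def2-TZVP//B3LYP-D3(BJ)/def2-SVP in the gas phase.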